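On the left of the drawing, two methoxy groups and a methylene carbon sit on boron, and the other side of that methylene carbon carries a ketone group; the whole reaction as drawn is `CO[B:5](OC)[CH2:6][C:1](c1cccc(F)c1)=[O:3]>>CO[B:5](OC)[O:3][C:1](c1cccc(F)c1)=[CH2:6]`. As drawn, from left to right, this step is a 1,3-shift of boron from carbon to oxygen in an alpha-boryl ketone. The reactant, `CO[B:5]([CH2:6][C:1](=[O:3])c1cccc(F)c1)OC`, is a ketone whose carbonyl carbon C1 bears two carbon substituents: an aryl ring and the methylene carbon C6. The aryl ring is a phenyl ring with a fluorine meta to C1. C6 holds two hydrogens and is bonded to boron B5, which carries the two methoxy groups. The atoms B5, C6, C1 and O3 form an open chain in this molecule, with O3 as the carbonyl oxygen, bonded to C1 alone. The product, `[CH2:6]=[C:1]([O:3][B:5](OC)OC)c1cccc(F)c1`, is an alkene with C6 as its terminal methylene group and C1 as its inner carbon, which bears the aryl ring and O3. O3 links C1 to B5, and B5 has three oxygens around it, O3 and those of the two methoxy groups, with no carbon bonded directly to it. On the product side the B5-O3 bond is new, and the B5-C6 bond is gone. C6-C1, a single bond in the reactant, rises to a double bond. C1-O3, a double bond in the reactant, drops to a single bond. The two molecules are isomers, and neither bears a formal charge. By reaction energy is meant the difference between the reactant and the product, each at its lowest located minimum; the comparison is of electronic energies in the gas phase; one set of geometries, optimised at B3LYP-D3(BJ)/def2-SVP, serves both levels. This step's reaction energy reads -13.3 kcal/mol at M06-2X/def2-TZVP and -9.9 kcal/mol at ωB97M-V/def2-TZVP: a shift of +3.4 kcal/mol. Among the 88 steps counted for this class, the same change of level shifts the reaction energy by +3.2 kcal/mol in the median, by +2.5 kcal/mol to +3.7 kcal/mol in eight of ten; this step is among those counted and lies inside that span. On a further step of the class, add 3.2 kcal/mol to the value at M06-2X/def2-TZVP, and the result estimates that step's reaction energy at ωB97M-V/def2-TZVP, allowing 0.7 kcal/mol (how far that span reaches from its median); such a margin covers the move from one level to the other and says nothing of the error left at the second. This step by the rule: -13.3 kcal/mol plus 3.2 kcal/mol comes to -10.1 kcal/mol, where ωB97M-V/def2-TZVP gives -9.9 kcal/mol; the two values lie 0.2 kcal/mol apart, inside the margin; without the median shift the two values lie 3.4 kcal/mol apart.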